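The forecaster had the drawn structures, the bonds that change, the level and the medium, and no number from the calculation. It saw no barrier, no length, no bond order and no charge. The reaction as drawn is `CC(=O)c1ccc[c:7]([C:2](=[O:4])[N-:1][Br:9])c1>>CC(=O)c1ccc[c:7]([N:1]=[C:2]=[O:4])c1.[Br-:9]`. The step drawn here, read from left to right, is a Hofmann rearrangement of an N-haloamide anion to an isocyanate and a halide ion.

In the reactant a benzene ring bears an acetyl group and, meta to it, C7 carries the carbonyl carbon C2. C2 is double-bonded to O4 and single-bonded to N1, and N1 holds Br9 and the formal negative charge. In the product N1 sits on C7, C2 stands between N1 and O4, and Br9 has left as bromide. C7-N1 forms, C7-C2 breaks and N1-Br9 breaks, while C2-N1 rises to a double bond.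

The forecaster reasoned that the lone pair on the anionic nitrogen would push bromide out while C7 slid from C2 onto N1. It reasoned that the acetyl group would make C7 a poorer migrating partner, and that from the meta position this group would act mainly through induction. The forecaster thought that the surrounding continuum would stabilise the reactant and the departing bromide, and that this would temper the charge separation at the transition state. The forecaster judged the barrier from these effects and from the usual range of such shifts on an anion.

The forecaster pictured C7 bridging C2 and N1 at the transition state. C7 should stay closer to C2 than to N1 and yet lie within bonding reach, and the forecaster guessed the C7-N1 distance from that picture. The forecaster reasoned that bromide loss would have progressed once migration began, so N1-Br9 should be stretched beyond its normal length. The forecaster concluded that the transition state would be central, since bond forming and bond breaking should both be partly complete.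

The optimised saddle point has a single imaginary frequency of 472i cm-1, and the path has a single stage. In that mode, C7-N1 makes up 50% of the stretching of the three forming and breaking bonds in the imaginary mode, N1-Br9 makes up 42% of the stretching of the three forming and breaking bonds in the imaginary mode and C7-C2 makes up 8% of the stretching of the three forming and breaking bonds in the imaginary mode.

What do the distances look like? The new bond to nitrogen ends the path with C7-N1 measuring 1.39 Å at the product end of the path, and the saddle point has C7-N1 measuring 1.93 Å at the transition state. The forecast of 2.05 Å for C7-N1 was 0.12 Å too long, which counts as a hit. The bond to bromine starts with N1-Br9 measuring 1.93 Å at the reactant end of the path and reaches N1-Br9 measuring 2.56 Å at the transition state. The forecast of 2.45 Å for N1-Br9 was 0.11 Å too short, which counts as a hit. The bond between the ring and the carbonyl carbon goes from C7-C2 measuring 1.53 Å at the reactant end of the path to C7-C2 measuring 1.62 Å at the transition state.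

How far has each bond come at the saddle point? Here the bond orders are of Wiberg's kind, in the IAO basis and the charges are IAO charges, at B3LYP-D3(BJ)/ma-def2-SVP (with p functions on hydrogen). The structure carries a C7-N1 bond order of 0.35 at the transition state, a C7-C2 bond order of 0.66 and an N1-Br9 bond order of 0.32. Around C2 it has a C2-N1 bond order of 1.65 and a C2-O4 bond order of 1.58. C7-N1 stands at 33% of its change in bond order, C7-C2 stands at 31% of its change in bond order, and N1-Br9 stands at 66% of its change in bond order. On average the three forming and breaking bonds stand at 43% of their change in bond order. The blind forecast that the transition state would be central holds: the transition state is central. Along the path N1-Br9 changes before C7-N1, and along the path C7-C2 lags behind N1-Br9.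

The atoms of the breaking bond to bromine come next. The path begins with a charge of -0.06 e on Br9 at the reactant end of the path and arrives at a charge of -0.70 e on Br9 at the transition state. On the nitrogen side the pair is a charge of -0.58 e on N1 at the reactant end of the path and a charge of -0.35 e on N1 at the transition state.

How high is the climb? For all energies here, barriers are counted from the reactant at its lowest located minimum; unless something else is named they are given in electronic energy, in a conductor-like polarizable continuum model of water, at ωB97M-V/def2-TZVP//B3LYP-D3(BJ)/ma-def2-SVP (with p functions on hydrogen); the geometries were optimised in that medium too. The step as a whole comes with a -36.9 kcal/mol reaction energy in electronic energy between the separate, relaxed molecules of the two sides at ωB97M-V/def2-TZVP//B3LYP-D3(BJ)/ma-def2-SVP (with p functions on hydrogen) in a conductor-like polarizable continuum model of water. Going from the gas phase to a conductor-like polarizable continuum model of dichloromethane at B3LYP-D3(BJ)/ma-def2-SVP (with p functions on hydrogen), both on the geometries optimised in a conductor-like polarizable continuum model of water, in electronic energy, lowers the barrier, counted from the reactant at its lowest located minimum, by 8.1 kcal/mol. Going from the gas phase to a conductor-like polarizable continuum model of water at B3LYP-D3(BJ)/ma-def2-SVP (with p functions on hydrogen), both on the geometries optimised in a conductor-like polarizable continuum model of water, in electronic energy, lowers the barrier, counted from the reactant at its lowest located minimum, by 9.8 kcal/mol. With the saddle point and the minima on both sides kept as optimised at B3LYP-D3(BJ)/ma-def2-SVP (with p functions on hydrogen), the barrier in electronic energy above the reactant at its lowest located minimum in a conductor-like polarizable continuum model of water comes to 16.3 kcal/mol at B3LYP-D3(BJ)/ma-def2-SVP (with p functions on hydrogen), 15.4 kcal/mol at B3LYP-D3(BJ)/def2-TZVP, 18.1 kcal/mol at PBE0-D3(BJ)/def2-TZVP, 19.3 kcal/mol at ωB97X-D/def2-TZVP and 20.3 kcal/mol at ωB97M-V/def2-TZVP. The blind forecast of 24.0 kcal/mol for the barrier in electronic energy above the reactant at its lowest located minimum at ωB97M-V/def2-TZVP//B3LYP-D3(BJ)/ma-def2-SVP (with p functions on hydrogen) in a conductor-like polarizable continuum model of water was 3.7 kcal/mol too high.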